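`C[O:4][C:5][CH2:6]C1CCCC1`

The bonds to settle are H6-C6, which breaks, and H6-C5, which forms, in `C[O:4][C:5][CH2:6]C1CCCC1>>C[O:4]/[CH:5]=[CH:6]\C1CCCC1`. The step drawn here, read from left to right, is a 1,2-shift of hydrogen in a singlet carbene.

Now the neighbours of the reacting atoms. C5 carries the methoxy oxygen O4 and is joined to C6, and it bears no hydrogen on the left of the drawing. C6 carries the cyclopentyl group, H6 and one further hydrogen, which stays in place. On the right of the drawing, C6-C5 rises to a double bond.

Does anything stop H6 on its way from one carbon to the other, or is there one continuous passage? In the calculation, the path has a single stage.

What, then, do the two bonds to H6 look like at the saddle point? The optimised structure has H6-C5 at 1.31 Å and H6-C6 at 1.36 Å at the transition state. The two ends of the path have an H6-C6 distance of 1.11 Å at the reactant end of the path and an H6-C5 distance of 1.10 Å at the product end of the path.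

How far has each of these bonds come in terms of bonding? Here the charges are IAO charges and the bond orders are of Wiberg's kind, in the IAO basis. The saddle point carries an H6-C5 bond order of 0.48 at the transition state and an H6-C6 bond order of 0.43. H6-C5 has made 50% of its change in bond order, and H6-C6 has made 53% of its change in bond order.

Where does this place the structure between the two ends? On average the two forming and breaking bonds stand at 52% of their change in bond order, and the saddle point is central. The step has a synchronicity of 0.97 at the transition state.

What of the two other bonds at C5, which are neither made nor broken? The same structure holds a C6-C5 bond order of 1.45 at the transition state and an O4-C5 bond order of 1.14.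

What happens to the charge on the carbon that gives up H6, and on the carbon that receives it? C6 carries a charge of -0.26 e on C6 at the reactant end of the path, beside a charge of -0.14 e on C6 at the transition state. C5 carries a charge of -0.06 e on C5 at the reactant end of the path, beside a charge of -0.15 e on C5 at the transition state.

How high is the climb to this saddle point? For the energies, the level is B3LYP-D3(BJ)/def2-SVP in the gas phase, the energies are given in electronic energy and a barrier is counted from the minimum at the reactant end of the path, unless something else is named. In the calculation, one set of structures, the saddle point and the minima on both sides as optimised at B3LYP-D3(BJ)/def2-SVP, gives a barrier in electronic energy above the minimum at the reactant end of the path in the gas phase of 20.5 kcal/mol at B3LYP-D3(BJ)/def2-SVP, 20.9 kcal/mol at M06-2X/6-311+G(d,p), 21.4 kcal/mol at ωB97X-D/6-311+G(d,p) and 20.7 kcal/mol at ωB97X-D/def2-SVP.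

And where does the step end? The calculation finds a reaction energy of -42.3 kcal/mol between the minima at the two ends of the path, in electronic energy at B3LYP-D3(BJ)/def2-SVP in the gas phase.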